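`O=[C:4]([CH:1]=[N+:6]=[N-:9])[CH2:3]Cc1cc(F)cc(F)c1`

Start at the diazo end of the molecule. C1 carries one hydrogen and the diazo nitrogens N6 and N9, and it is bonded to the ketone carbon C4. On the other side of C4 sits the methylene carbon C3. From C3 a further methylene group leads to a benzene ring with fluorine on both meta positions.

The step as drawn is `O=[C:4]([CH:1]=[N+:6]=[N-:9])[CH2:3]Cc1cc(F)cc(F)c1>>[N:9]#[N:6].O=[C:4]=[CH:1][CH2:3]Cc1cc(F)cc(F)c1`.

Read across the arrow, C3 changes partner: C3-C1 forms and C3-C4 breaks. C1-N6 breaks as well, and the two nitrogens leave as a molecule of their own, with N6-N9 ending as a triple bond. C4-C1 rises to a double bond, and C4 keeps its oxygen. One molecule goes in and two come out.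

As drawn, from left to right, this step is a Wolff rearrangement.

A synthetic chemist reads a barrier like a price tag and wants to know what currency it is written in. How high is the barrier of this step? From which point is it counted? And how far does the figure move when the same structures go to another method?

The ground rules come first: barriers are counted from the reactant at its lowest located minimum; unless something else is named they are given in electronic energy, in the gas phase, at ωB97M-V/def2-TZVP//B3LYP-D3(BJ)/def2-SVP. For this diazo ketone the calculation gives a barrier in electronic energy above the reactant at its lowest located minimum at ωB97M-V/def2-TZVP//B3LYP-D3(BJ)/def2-SVP in the gas phase that comes to 33.2 kcal/mol.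

Now the starting point. One molecule stands on the left of the arrow. The same step also comes with a barrier in electronic energy above the minimum at the reactant end of the path at ωB97M-V/def2-TZVP//B3LYP-D3(BJ)/def2-SVP in the gas phase that comes to 33.2 kcal/mol.

Next comes the method behind the energy. Side by side, keeping the structures of the saddle point and of the minima on both sides as B3LYP-D3(BJ)/def2-SVP gave them, the barrier in electronic energy above the reactant at its lowest located minimum in the gas phase is 43.6 kcal/mol at B3LYP-D3(BJ)/def2-SVP, 37.2 kcal/mol at M06-2X/def2-TZVP, 48.6 kcal/mol at PBE0-D3(BJ)/def2-SVP, 37.5 kcal/mol at ωB97X-D/6-311+G(d,p) and 33.2 kcal/mol at ωB97M-V/def2-TZVP. The method that produced the geometries serves as the yardstick for the others. Going through them one at a time, set against B3LYP-D3(BJ)/def2-SVP, M06-2X/def2-TZVP//B3LYP-D3(BJ)/def2-SVP lowers the barrier, counted from the reactant at its lowest located minimum, by 6.4 kcal/mol, both in electronic energy in the gas phase. Alongside it, set against B3LYP-D3(BJ)/def2-SVP, ωB97X-D/6-311+G(d,p)//B3LYP-D3(BJ)/def2-SVP lowers the barrier, counted from the reactant at its lowest located minimum, by 6.1 kcal/mol, both in electronic energy in the gas phase. And in the remaining comparison, set against B3LYP-D3(BJ)/def2-SVP, PBE0-D3(BJ)/def2-SVP//B3LYP-D3(BJ)/def2-SVP raises the barrier, counted from the reactant at its lowest located minimum, by 5.0 kcal/mol, both in electronic energy in the gas phase.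

That leaves where the step leads. The products are `N#N` and `O=C=CCCc1cc(F)cc(F)c1`. The path closes with a reaction energy in electronic energy between the minima at the two ends of the path at B3LYP-D3(BJ)/def2-SVP in the gas phase that comes to -21.6 kcal/mol. The step has a reaction energy in electronic energy between the minima at the two ends of the path at ωB97M-V/def2-TZVP//B3LYP-D3(BJ)/def2-SVP in the gas phase that comes to -31.9 kcal/mol.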